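The bonds to make and break in `C[C:9](/[CH:1]=[CH:6]/c1ccc(C#N)cc1)=[N+:2]=[N-:7]>>C[C:9]1=[CH:1][C@H:6](c2ccc(C#N)cc2)[N:7]=[N:2]1`: C6-N7 forms, and no bond breaks outright. C1-C9 rises to a double bond, and C6-C1 and C9-N2 each drop to a single bond. N2-N7 is drawn double on both sides.

The step drawn here, read from left to right, is a 1,5-electrocyclisation of a vinyldiazo compound to a 3H-pyrazole.

The product as drawn has a five-membered ring. Its atoms are C9, C1, C6, N7 and N2. C6 carries one hydrogen and an aryl ring with a cyano group, and C9 carries the methyl group.

Note on terms: by bond order is meant the Wiberg bond order in the IAO basis, by charge the IAO charge, at B3LYP-D3(BJ)/def2-SVP.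

Open questions for this step. How long is C6-N7 at the saddle point, and how far has it come? What has happened to the neighbouring bonds by then? Does either end of the new bond take up charge on the way? Where does the saddle point lie between the two ends, and how high is the climb?

The optimised transition structure has C6-N7 at 2.27 Å at the transition state, and the closed ring has C6-N7 at 1.49 Å at the product end of the path. C6-N7 has covered 33% of the way to its product bond order at the transition state, with a C6-N7 bond order of 0.37.

For the bonds around the new one, the same structure shows a C1-C9 bond order of 1.50, a C6-C1 bond order of 1.33 and an N2-N7 bond order of 2.15.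

Now the two ends of the new bond. The reactant has N7 with a charge of -0.11 e at the reactant end of the path and C6 with a charge of -0.17 e. The saddle point has N7 with a charge of -0.08 e at the transition state and C6 with a charge of -0.18 e.

Placing it on the path: the saddle point is early, and the path has a single stage.

That leaves the energy. For the convention: unless something else is named, barriers are counted from the minimum at the reactant end of the path and given in electronic energy, in the gas phase, at ωB97M-V/def2-TZVP//B3LYP-D3(BJ)/def2-SVP. The calculation gives a barrier that comes to 22.7 kcal/mol in electronic energy above the minimum at the reactant end of the path at ωB97M-V/def2-TZVP//B3LYP-D3(BJ)/def2-SVP in the gas phase.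

And where does the step end? For the ring closure as a whole, the computed value is a reaction energy of -12.2 kcal/mol in electronic energy between the minima at the two ends of the path at ωB97M-V/def2-TZVP//B3LYP-D3(BJ)/def2-SVP in the gas phase.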